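Which bonds have to be made and broken in `Clc1ccc([C:1]#[N+:3][S-:8])cc1.c1coc([CH:9]=[CH2:4])n1>>Clc1ccc([C:1]2=[N:3][S:8][C@@H:9](c3ncco3)[CH2:4]2)cc1`, and what barrier does this step have?

The step drawn here, read from left to right, is a 1,3-dipolar cycloaddition of a nitrile sulfide to an alkene.

Two new bonds are needed, C1-C4 and S8-C9. No bond breaks outright: C4-C9 drops to a single bond, and C1-N3, a triple bond in the reactant, is a double bond in the product.

The nitrile sulfide `Clc1ccc([C:1]#[N+:3][S-:8])cc1` offers a chain of three atoms, C1, N3 and S8. C1 carries a benzene ring with a chlorine atom para to it and is triple-bonded to N3, and N3 is singly bonded to S8. As drawn, N3 bears a positive formal charge and S8 a negative one.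

The alkene `c1coc([CH:9]=[CH2:4])n1` offers two carbons. C9 bears one hydrogen and is joined to an oxazole ring, at the ring carbon that stands between the ring oxygen and the ring nitrogen. C4 is a methylene end with two hydrogens. The pairing as drawn joins C1 to the methylene end C4, and S8 to C9, the carbon that carries the oxazole ring.

New in `Clc1ccc([C:1]2=[N:3][S:8][C@@H:9](c3ncco3)[CH2:4]2)cc1` is a five-membered ring of C1, N3, S8, C9 and C4, and the formal charges are gone. C1 now bears the chlorophenyl ring, N3 and C4. C4 is a ring methylene. C9 bears hydrogen, the oxazole ring, S8 and C4, and is a stereocentre, drawn with one configuration.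

Both barriers are electronic energies in the gas phase, counted from the complex of the two partners, on geometries from B3LYP-D3(BJ)/def2-SVP. From the separated molecules this step's barrier at M06-2X/def2-TZVP reads 8.3 kcal/mol; they first bind to a complex 7.2 kcal/mol below them, and from that complex the barriers here are counted.

15.5 kcal/mol at M06-2X/def2-TZVP, 14.9 kcal/mol at ωB97M-V/def2-TZVP: this step's barrier moves by -0.6 kcal/mol between the two. The 667 steps of its class computed alike show -0.9 kcal/mol in the median for that change, eight of ten between -1.5 kcal/mol and -0.3 kcal/mol: this step lies inside that span. The barrier at M06-2X/def2-TZVP with the class's median added came within 0.6 kcal/mol of the barrier at ωB97M-V/def2-TZVP in eight of ten or more of these steps: allow for as much on a next step of the class. For this step the sum is 14.6 kcal/mol and the barrier at ωB97M-V/def2-TZVP 14.9 kcal/mol: 0.3 kcal/mol apart, within the allowance; taken as it is, the barrier at M06-2X/def2-TZVP misses that at ωB97M-V/def2-TZVP by 0.6 kcal/mol; this step is itself among the 667 steps counted.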